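The methyl member: `C/[N:4]=[N+:8](\C)[N-:5]C(=O)C(F)(F)F.C[C:1]#[CH:9]>>C[N:4]1[N:8](C)[N:5](C(=O)C(F)(F)F)[CH:9]=[C:1]1C`

The difluoromethyl member: `C/[N:4]=[N+:8](\C)[N-:5]C(=O)C(F)(F)F.FC(F)[C:1]#[CH:9]>>C[N:4]1[N:8](C)[N:5](C(=O)C(F)(F)F)[CH:9]=[C:1]1C(F)F`

The two reactions shown share their class: either one, taken from left to right as drawn, is a 1,3-dipolar cycloaddition of an azimine to an alkyne.

Same in both reactions: the azimine `C/[N:4]=[N+:8](\C)[N-:5]C(=O)C(F)(F)F` on the left-hand side, and a terminal alkyne as its partner, with C1 and C9 as the alkyne carbons and a hydrogen on C9. The azimine is an open chain of three nitrogens, N4, N8 and N5. N4 carries a methyl group, N8 carries a methyl group and the formal positive charge, and N5 carries the formal negative charge and a trifluoroacetyl group.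

Each left-hand side is two separate molecules. Each right-hand side is one molecule with a ring of five atoms, N4, N8, N5, C9 and C1, and it has no formal charges. Two new bonds close that ring, in both members: N4-C1 forms and N5-C9 forms. The N4-N8 double bond drops to a single bond. C1-C9 is a triple bond on the left-hand side and a double bond on the right-hand side. Those atom pairs stay bonded, and every atom of the left-hand side stands in the product.

The one group that changes is the one on C1: a methyl group in the methyl member, a difluoromethyl group in the difluoromethyl member. It is bonded directly to an atom whose bonds change. On the left-hand side it stands on the alkyne carbon C1. On the right-hand side it stands on the ring carbon C1, the neighbour of both N4 and C9.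

Reactants and products keep the structures optimised at B3LYP-D3(BJ)/def2-SVP, at whichever level their energy is computed; which member has the lower, that is the more negative, reaction energy is said only for differences above 1.0 kcal/mol; either member's reaction energy is a difference between the separate, relaxed molecules of the two sides: right-hand side less left-hand side; neither the kind of energy nor the medium changes: each number is an electronic reaction energy in the gas phase.

At M06-2X/def2-TZVP, -57.8 kcal/mol is computed as the reaction energy of the methyl member, -62.1 kcal/mol as that of the difluoromethyl member, so that the difluoromethyl member lies 4.3 kcal/mol lower.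

At ωB97M-V/def2-TZVP the reaction energy of the methyl member is -59.7 kcal/mol and that of the difluoromethyl member -64.2 kcal/mol: a difference of 4.5 kcal/mol, and the difluoromethyl member lies lower.

The difference, the difluoromethyl member's reaction energy less the methyl member's, is what a formal exchange would cost or give: the difluoromethyl member's reaction forwards together with the methyl member's backwards.

The step from M06-2X/def2-TZVP to ωB97M-V/def2-TZVP changes the reaction energy of the methyl member by -1.9 kcal/mol and that of the difluoromethyl member by -2.1 kcal/mol; the difference between the two changes by 0.2 kcal/mol, from -4.3 kcal/mol to -4.5 kcal/mol.

For this class the count runs over 590 pairs, which draw on 390 reactions: one reaction energy shifts by 2.8 kcal/mol and a pair's difference by 0.3 kcal/mol (median sizes); in eight pairs out of ten the difference changes by 0.7 kcal/mol at most; of 488 pairs with a lower member at M06-2X/def2-TZVP, that member is still the lower at ωB97M-V/def2-TZVP in 459, the other one in none, and the call is too close in 29; this pair was itself counted for the class.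

Given a further pair from this class, the difference at M06-2X/def2-TZVP is kept as the estimate at ωB97M-V/def2-TZVP, with 0.7 kcal/mol either way covering eight cases out of ten; the ranking is kept in 459 of 488 ranked pairs; one reaction energy alone shifts by 2.8 kcal/mol in the median, at least double the 0.3 kcal/mol of a difference; whether either level is right in itself, these counts do not say.

In this pair the difference changes by 0.2 kcal/mol, within the rule's 0.7 kcal/mol; the difluoromethyl member stays the lower member, at M06-2X/def2-TZVP and at ωB97M-V/def2-TZVP.

How often such an estimate holds was counted on some computed cases of the class; for further cases it may hold less often.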